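`COC(OC)[SiH2:4][CH2:7]/[CH:6]=[CH:8]/C`

Si4-C8 has to be made and Si4-C7 has to be broken in `COC(OC)[SiH2:4][CH2:7]/[CH:6]=[CH:8]/C>>COC(OC)[SiH2:4][C@@H:8](C)[CH:6]=[CH2:7]`. As drawn, from left to right, this step is a 1,3-silyl shift of an allylsilane.

The reactant is a silane whose silicon, Si4, carries two hydrogens, a dimethoxymethyl group and the allyl chain through C7. The dimethoxymethyl group is one carbon with a hydrogen and two methoxy groups on it, and it stays bonded to silicon on both sides of the arrow. C7 is a methylene carbon with two hydrogens, bonded to Si4 and to C6. C6 bears one hydrogen and is joined to C8 by the double bond of the chain. C8 bears one hydrogen and a methyl group, and in the reactant it has no bond to silicon. The double bond is drawn trans, with C7 on C6 and the methyl group on C8 on opposite sides of it. Neither molecule has a ring as drawn, and the reactant has no stereocentre.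

The carbons C7, C6 and C8 make up the allyl unit, and silicon is bonded to one end of that unit on the left of the arrow and to the other end on the right. Si4-C7 breaks and Si4-C8 forms as the new bond. C6-C8 drops to a single bond, and C7-C6 rises to a double bond. The hydrogens on silicon and the methyl group stay as drawn. New in the product is the terminal vinyl group made of C6 and C7, which sits on C8, and C8 now bears silicon, methyl, hydrogen and that vinyl group, four different groups that make it a stereocentre, drawn as one enantiomer.

Counted from the reactant at its lowest located minimum; in this class one molecule passes through the saddle point; all at B3LYP-D3(BJ)/def2-SVP in the gas phase, the geometries and harmonic frequencies too. Added here is the change in zero-point energy, the energy that a molecule's vibrations keep even at absolute zero. 53.4 kcal/mol in electronic energy, 52.1 kcal/mol with zero-point energy: a correction of -1.3 kcal/mol. Over 145 counted reactions of the class: a median of -1.1 kcal/mol, -1.3 kcal/mol to -0.9 kcal/mol for four in five. A margin of 0.2 kcal/mol around the electronic barrier less 1.1 kcal/mol took in at least four in five of these reactions: keep it for a further reaction. For this reaction the median correction gives 52.3 kcal/mol, the computed barrier 52.1 kcal/mol: a gap of 0.2 kcal/mol, inside the margin.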